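The ring of `CC[c:5]1o[cH:7][cH:9][cH:2]1` has five atoms, with the ethyl group on C5 and a hydrogen on C7. The ring oxygen is bonded to both of these carbons. `CO[c:5]1o[cH:7][cH:9][cH:2]1` has the same ring with a methoxy group on C5. The partner in both members is `CC/[CH:8]=[N:1]/C`, with an ethyl group on C8 and a methyl group on N1.

The ethyl member runs as `CC[c:5]1o[cH:7][cH:9][cH:2]1.CC/[CH:8]=[N:1]/C>>CC[C@@:5]12O[C@@H:7]([CH:9]=[CH:2]1)[C@@H:8](CC)[N:1]2C`. C7-C8 and C5-N1 form in this step. The group that varies stands on C5, an atom that gains a bond.

What should a methoxy group on C5 do, set beside an ethyl group? The forecaster thought of the methoxy group as a strong donor through its oxygen lone pair and of the ethyl group as a weak one. It reasoned that the oxygen would stabilise positive charge building at C5, and mistakenly held that an alkyl group could not, though an alkyl group does so too, only more weakly. The forecaster expected C5 in the methoxy member to end up bound to three heteroatoms. It reasoned that lone-pair interactions among them would stabilise the late part of the path. The forecaster concluded that the methoxy member would have the lower barrier and that the gap would stand clear of the noise of the method.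

Unless something else is named, barriers are counted from the separated molecules and given in electronic energy, in the gas phase, at ωB97M-V/def2-TZVP//B3LYP-D3(BJ)/def2-SVP. As to the direction of the effect, the blind forecast that the methoxy member would have the lower barrier holds: the barrier in electronic energy above the separated molecules at ωB97M-V/def2-TZVP//B3LYP-D3(BJ)/def2-SVP in the gas phase for the ethyl member, 31.2 kcal/mol, is higher than that for the methoxy member, 27.2 kcal/mol. On its size, the blind forecast of 4.0 kcal/mol for the gap by which the methoxy member would lie below the other, both barriers taken in electronic energy above the separated molecules at ωB97M-V/def2-TZVP//B3LYP-D3(BJ)/def2-SVP in the gas phase, came out exactly right, which counts as a hit. In the calculation, the barrier in electronic energy above the separated molecules at ωB97M-V/def2-TZVP//B3LYP-D3(BJ)/def2-SVP in the gas phase of the methoxy member lies 4.0 kcal/mol below that of the ethyl member.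

How do the forming bonds stand at the two transition states? The bond orders are of Wiberg's kind, in the IAO basis, at B3LYP-D3(BJ)/def2-SVP. C5-N1 closes at the carbon with the varied group, and C7-C8 closes at the ring carbon with the hydrogen. C7-C8 is further along than C5-N1 at the transition state of the ethyl member, and C7-C8 is further along than C5-N1 at the transition state of the methoxy member. The two members are about the same in the mean share of their change in bond order that the two forming bonds have made, the share of its change in bond order that C7-C8 has made, the share of its change in bond order that C5-N1 has made and the synchronicity, all at the transition state. Along the path, the transition state is central in both members.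

Where does the step end? The products are `CC[C@@H:8]1[C@@H:7]2[CH:9]=[CH:2][C@@:5](CC)(O2)[N:1]1C` and `CC[C@@H:8]1[C@@H:7]2[CH:9]=[CH:2][C@@:5](OC)(O2)[N:1]1C`. In each, C9-C2 rises to a double bond, while C7-C9, C2-C5 and C8-N1 each drop to a single bond. For the energy of the whole step, the reaction energy in electronic energy between the separate, relaxed molecules of the two sides at ωB97M-V/def2-TZVP//B3LYP-D3(BJ)/def2-SVP in the gas phase for the methoxy member, -6.7 kcal/mol, is lower than that for the ethyl member, -2.0 kcal/mol.

How far does the contrast in barriers hang on the method? The barrier in electronic energy above the separated molecules at B3LYP-D3(BJ)/def2-SVP in the gas phase for the ethyl member, 28.5 kcal/mol, is higher than that for the methoxy member, 24.5 kcal/mol.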